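Take the ring of six reacting atoms in this step: `C1CC12[CH:2]=[CH:7][CH:1]=[CH:5]2.C[C:8](C1CC1)=[S:9]>>C[C@@:8]1(C2CC2)[C@H:2]2C3(CC3)[C@H:5]([CH:1]=[CH:7]2)[S:9]1`. Walk round it and you pass C2, C7, C1, C5, S9 and C8. The step drawn here, read from left to right, is a hetero-Diels-Alder reaction of a diene with a thiocarbonyl compound. In the five-membered ring on the left, C2 and C5 are the two ends of the diene, and both are bonded to the spiro carbon of the three-membered ring. C8 carries a methyl group and a cyclopropyl group, and it is double-bonded to S9. Two bonds form, C2-C8 and C5-S9. C8-S9 drops to a single bond, and so do C2-C7 and C1-C5, while C7-C1 rises to a double bond. The optimised transition state is endo, with cyclopropyl as the reference group.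

How high is the barrier? And which of several correct numbers for one saddle point do you quote? Fix the convention: here the level is ωB97M-V/def2-TZVP//B3LYP-D3(BJ)/def2-SVP in the gas phase, energies are told in electronic energy and a barrier is measured from the separated molecules, save where something else is named. The calculation gives a 13.7 kcal/mol barrier at ωB97M-V/def2-TZVP//B3LYP-D3(BJ)/def2-SVP in the gas phase, in electronic energy, above the separated molecules.

Now walk through the kinds of energy. Zero-point energy is the vibrational energy that a molecule keeps even in its lowest state. Include it and the saddle point carries a 15.0 kcal/mol barrier at ωB97M-V/def2-TZVP//B3LYP-D3(BJ)/def2-SVP in the gas phase, in electronic energy with zero-point energy, above the separated molecules. What comes next? The step has a 14.4 kcal/mol barrier at ωB97M-V/def2-TZVP//B3LYP-D3(BJ)/def2-SVP in the gas phase, in enthalpy, above the separated molecules. And once you reach free energy? You meet a 28.7 kcal/mol barrier at ωB97M-V/def2-TZVP//B3LYP-D3(BJ)/def2-SVP in the gas phase, in free energy (harmonic, 1 atm), above the separated molecules. Take the low modes after Grimme and you find a 28.8 kcal/mol barrier at ωB97M-V/def2-TZVP//B3LYP-D3(BJ)/def2-SVP in the gas phase, in free energy (low modes after Grimme, 1 atm), above the separated molecules.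

Next, change the standard state. The harmonic treatment arrives at a 26.8 kcal/mol barrier at ωB97M-V/def2-TZVP//B3LYP-D3(BJ)/def2-SVP in the gas phase, in free energy (harmonic, 1 M), above the separated molecules. The Grimme treatment arrives at a 27.0 kcal/mol barrier at ωB97M-V/def2-TZVP//B3LYP-D3(BJ)/def2-SVP in the gas phase, in free energy (low modes after Grimme, 1 M), above the separated molecules.

From where do you count? So far every count began at the separated molecules. The two partners also form a complex, and that gives you a second zero. Start there and you have a 20.1 kcal/mol barrier at ωB97M-V/def2-TZVP//B3LYP-D3(BJ)/def2-SVP in the gas phase, in electronic energy, above the complex of the two partners. The same zero gives a 23.9 kcal/mol barrier at ωB97M-V/def2-TZVP//B3LYP-D3(BJ)/def2-SVP in the gas phase, in free energy (harmonic, 1 M), above the complex of the two partners. How far apart do the two zeros lie? Counted from the complex of the two partners the barrier in electronic energy at B3LYP-D3(BJ)/def2-SVP in the gas phase is 8.3 kcal/mol higher than counted from the separated molecules. The depth of the complex is no sharp number here: in a double-zeta basis close partners borrow each other's basis functions, and that lowers both the complex and the transition state by a few kcal/mol against the separated molecules.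

Where does the step lead? The path shows a -10.0 kcal/mol reaction energy at B3LYP-D3(BJ)/def2-SVP in the gas phase, in electronic energy, between the minima at the two ends of the path. It also shows a -15.1 kcal/mol reaction energy at ωB97M-V/def2-TZVP//B3LYP-D3(BJ)/def2-SVP in the gas phase, in electronic energy, between the minima at the two ends of the path.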